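Student: In `CC(C)C[C:6]#[CH:7].Cl[B:2](Cl)[Cl:8]>>CC(C)C/[C:6](=[CH:7]/[B:2](Cl)Cl)[Cl:8]`, what has to happen, and how hard is it?

Tutor: At the transition state, which of the bonds in play stands closest to its final form? Let us work towards that from the drawing. Partner A is `[CH:7]#[C:6]CC(C)C`, which bears C6 and C7, and partner B is `Cl[B:2](Cl)[Cl:8]`, which bears B2 and Cl8. As drawn, from left to right, this step is a haloboration of an alkyne, boron and the halogen adding to one side over four centres.

Now read the two sides atom by atom. On the left, C6 and C7 share a triple bond; C6 carries the alkyl chain and C7 carries a hydrogen. B2 holds three chlorines, and Cl8 is one of them. On the right, C7 is bonded to B2 and C6 is bonded to Cl8, while the other two chlorines stay on boron. Two bonds form, C7-B2 and C6-Cl8, and one breaks, B2-Cl8. The triple bond C7-C6 becomes a double bond. So the open questions are these. How far has each bond travelled at the saddle point? Which way does charge flow? What does the climb cost?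

Begin with the geometry. The optimised structure has lengths of 1.65 Å for C7-B2 and 2.48 Å for C6-Cl8 and 1.96 Å for B2-Cl8 at the transition state. For comparison, the new bonds end up with C7-B2 measuring 1.54 Å at the product end of the path and C6-Cl8 measuring 1.75 Å, and the breaking bond starts from B2-Cl8 measuring 1.75 Å at the reactant end of the path.

Lengths alone give no percentage, so we turn to bond orders; the charges are IAO charges and the bond orders are of Wiberg's kind, in the IAO basis, at B3LYP-D3(BJ)/def2-SVP. C7-B2 has covered 69% of the way to its product bond order at the transition state. C6-Cl8 has covered 23% of the way to its product bond order. B2-Cl8 has covered 36% of the way to its product bond order. That brings us to the opening question: at the transition state, C6-Cl8 is less advanced than C7-B2, and at the transition state, C7-B2 is further along than B2-Cl8.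

Where on the path does this structure lie? The three forming and breaking bonds have made 42% of their change in bond order on average at the transition state, and the transition state is central.

Which partner gives electrons? In the computed structure, partner A has given up 0.39 e of charge at the transition state, and partner B has taken up 0.39 e of charge at the transition state. Which pair of frontier orbitals stands closer? Here the gap from the HOMO of partner A to the LUMO of partner B at B3LYP-D3(BJ)/def2-SVP, 5.8 eV, is smaller than the gap from the HOMO of partner B to the LUMO of partner A at B3LYP-D3(BJ)/def2-SVP, 9.6 eV.

Next comes the cost of the climb. Unless the sentence names something else, read every energy as electronic energy at ωB97M-V/def2-TZVP on geometries from B3LYP-D3(BJ)/def2-SVP in the gas phase and every barrier as measured from the separated molecules. What does it take to bend each partner into shape? The calculation answers that the electronic distortion energy of partner A at B3LYP-D3(BJ)/def2-SVP in the gas phase, 19.7 kcal/mol, is smaller than that of partner B, 31.6 kcal/mol. Against this distortion stands an electronic interaction energy of -45.5 kcal/mol between the two distorted partners at the transition state at B3LYP-D3(BJ)/def2-SVP in the gas phase.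

How high is the pass, then? The calculation arrives at a 10.2 kcal/mol barrier at ωB97M-V/def2-TZVP//B3LYP-D3(BJ)/def2-SVP in the gas phase, in electronic energy, above the separated molecules. And where does the step end? It ends with a -20.1 kcal/mol reaction energy at ωB97M-V/def2-TZVP//B3LYP-D3(BJ)/def2-SVP in the gas phase, in electronic energy, between the separate, relaxed molecules of the two sides.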